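`[F:5][C:2][F:9].COc1ccccc1C(C)(C)[C:1]#[CH:7]>>COc1ccccc1C(C)(C)[C:1]1=[CH:7][C:2]1([F:5])[F:9]`

`[F:5][C:2][F:9].CC(C)(c1cc(F)cc(F)c1)[C:1]#[CH:7]>>CC(C)(c1cc(F)cc(F)c1)[C:1]1=[CH:7][C:2]1([F:5])[F:9]`

One class holds both reactions shown: taken from left to right as drawn, either one is an addition of a singlet carbene to an alkyne (a cyclopropene forms).

Both reactions have on the left-hand side the same carbene, in which C2 carries F5 and F9, and a terminal alkyne whose triple bond joins C7, the end carbon with its hydrogen, to C1. In both, C1 is attached to a carbon that bears two methyl groups and an aryl ring. The right-hand side of each reaction is a single molecule, a cyclopropene whose three-membered ring consists of C1, C7 and C2, with F5 and F9 on C2. Two bonds are new on the right-hand side, C2-C7 and C2-C1. C7-C1 is a triple bond on the left-hand side and a double bond on the right-hand side. No pair of atoms bonded on the left-hand side is unbonded on the right-hand side. The group that is changed is the aryl ring. The 2-methoxyphenyl member has a methoxy group on the ring carbon next to the point of attachment. The 3,5-difluorophenyl member has fluorine atoms on the two ring carbons that each stand two bonds from the point of attachment. On both sides of each reaction this ring stands further off from the atoms whose bonds change: the carbon with the two methyl groups lies between the ring and C1.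

The structures of reactants and products were optimised once, at B3LYP-D3(BJ)/def2-SVP, and their harmonic frequencies come from that level too; for both members the reaction energy is taken between the separate, relaxed molecules of the two sides, right-hand side less left-hand side; the four reaction energies are computed at B3LYP-D3(BJ)/def2-SVP for the gas phase; lower means more negative or less positive, and a lower member is named only where the two differ by more than 1.0 kcal/mol; in the free energies the temperature is 298.15 K and each molecule is an ideal gas at 1 atm; where two molecules become one, the free motion of two is traded for vibration in one, and the entropy so lost puts the reaction energy in free energy above the electronic one. For the reaction energy in electronic energy the calculation returns -60.1 kcal/mol for the 2-methoxyphenyl member and -57.6 kcal/mol for the 3,5-difluorophenyl member, so that the 2-methoxyphenyl member lies 2.5 kcal/mol lower. Taken in free energy, the reaction energy is -43.9 kcal/mol in the 2-methoxyphenyl member's case and -41.8 kcal/mol in the 3,5-difluorophenyl member's; the two differ by 2.1 kcal/mol, with the 2-methoxyphenyl member the lower. The difference, the 3,5-difluorophenyl member's reaction energy less the 2-methoxyphenyl member's, is what a formal exchange would cost or give: the 3,5-difluorophenyl member's reaction forwards together with the 2-methoxyphenyl member's backwards. The 2-methoxyphenyl member's reaction energy shifts by +16.2 kcal/mol between electronic energy and free energy; the 3,5-difluorophenyl member's shifts by +15.8 kcal/mol; with its sign, the difference is +2.5 kcal/mol before and +2.1 kcal/mol after the change, 0.4 kcal/mol apart. In this class, where 249 pairs of 147 reactions are counted, by size, reaction energies shift by 15.8 kcal/mol in the median and differences change by 0.4 kcal/mol; eight in ten differences change by no more than 0.8 kcal/mol; of 101 pairs with a lower member in electronic energy, that member is still the lower in free energy in 63, the other one in none, and the call is too close in 38; this pair was itself counted for the class. For a pair of the class that was not counted, the difference in electronic energy is kept as the estimate in free energy, with 0.8 kcal/mol either way covering eight cases out of ten; the ranking is kept in 63 of 101 ranked pairs; one reaction energy alone shifts by 15.8 kcal/mol in the median, at least double the 0.4 kcal/mol of a difference; the counts compare one setting with the other and give no verdict on the harmonic treatment. This pair's own difference changes by 0.4 kcal/mol between the two settings, within the rule's 0.8 kcal/mol; and the 2-methoxyphenyl member keeps the lower reaction energy from electronic energy to free energy.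

How often such an estimate holds was counted on some computed cases of the class; for further cases it may hold less often.

B3LYP-D3(BJ)/def2-SVP puts the electronic reaction energies too low: on the same geometries ωB97M-V/def2-TZVP gives -52.7 kcal/mol for the 2-methoxyphenyl member and -50.8 kcal/mol for the 3,5-difluorophenyl member.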